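For the step `CC(C)(C)[CH:1]=[N+:3]=[N-:8].N#CC[C:9]#[CH:2]>>CC(C)(C)[C@@H:1]1[N:3]=[N:8][C:9](CC#N)=[CH:2]1`, how high is the barrier at each level of theory, and how far does the number differ from one level to the next?

Two bonds have to be made: C1-C2 and N8-C9. The diazo carbon C1, which carries the tert-butyl group and one hydrogen, has to bond to the terminal alkyne carbon C2. The terminal nitrogen N8 has to bond to the internal alkyne carbon C9, which carries the cyanomethyl group. On the drawing, C1-N3 drops to a single bond, and C2-C9, drawn triple in `C#CCC#N`, ends up drawn double. The product `CC(C)(C)[C@H]1C=C(CC#N)N=N1` thus contains a ring of five atoms as drawn.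

The step drawn here, read from left to right, is a 1,3-dipolar cycloaddition of a diazo compound to an alkyne.

The saddle point and the minima on both sides were optimised at B3LYP-D3(BJ)/def2-SVP, and at that saddle point the reacting atoms form a ring of five atoms. Every other level is a single point on those geometries. Two questions are open. What barrier does each level give for this one saddle point? Which way, and by how much, does each single point differ from the geometry's own level?

The level here is B3LYP-D3(BJ)/def2-SVP in the gas phase and the kind of energy electronic energy, save where another is named; a barrier is measured from the separated molecules. On that footing the calculation finds a barrier above the separated molecules, in electronic energy at B3LYP-D3(BJ)/def2-SVP in the gas phase that comes to 7.7 kcal/mol. The first single point exchanges the basis set and keeps the functional of the optimisation. It yields a barrier above the separated molecules, in electronic energy at B3LYP-D3(BJ)/6-31G(d)//B3LYP-D3(BJ)/def2-SVP in the gas phase that comes to 6.1 kcal/mol. The next one exchanges the functional and keeps the basis set of the optimisation. This level arrives at a barrier above the separated molecules, in electronic energy at ωB97X-D/def2-SVP//B3LYP-D3(BJ)/def2-SVP in the gas phase that comes to 10.6 kcal/mol. The last one stays with that second functional on a new basis set. There the step has a barrier above the separated molecules, in electronic energy at ωB97X-D/def2-TZVP//B3LYP-D3(BJ)/def2-SVP in the gas phase that comes to 12.9 kcal/mol.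

What about the two ends of the path? The geometry's own level yields a -61.1 kcal/mol reaction energy between the separate, relaxed molecules of the two sides, in electronic energy at B3LYP-D3(BJ)/def2-SVP in the gas phase. In the order used for the barriers, the single points then yield a -64.6 kcal/mol reaction energy between the separate, relaxed molecules of the two sides, in electronic energy at B3LYP-D3(BJ)/6-31G(d)//B3LYP-D3(BJ)/def2-SVP in the gas phase. The second of them comes to a -67.2 kcal/mol reaction energy between the separate, relaxed molecules of the two sides, in electronic energy at ωB97X-D/def2-SVP//B3LYP-D3(BJ)/def2-SVP in the gas phase. The third comes to a -62.2 kcal/mol reaction energy between the separate, relaxed molecules of the two sides, in electronic energy at ωB97X-D/def2-TZVP//B3LYP-D3(BJ)/def2-SVP in the gas phase.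

That leaves the shifts in the barrier, taken in the same order of levels. To begin with, going from B3LYP-D3(BJ)/def2-SVP to B3LYP-D3(BJ)/6-31G(d)//B3LYP-D3(BJ)/def2-SVP, in electronic energy in the gas phase, lowers the barrier, counted from the separated molecules, by 1.6 kcal/mol. Next, going from B3LYP-D3(BJ)/def2-SVP to ωB97X-D/def2-SVP//B3LYP-D3(BJ)/def2-SVP, in electronic energy in the gas phase, raises the barrier, counted from the separated molecules, by 2.9 kcal/mol. Finally, going from B3LYP-D3(BJ)/def2-SVP to ωB97X-D/def2-TZVP//B3LYP-D3(BJ)/def2-SVP, in electronic energy in the gas phase, raises the barrier, counted from the separated molecules, by 5.2 kcal/mol.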